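What happens to the bonds in `CO[B:8](OC)[CH2:7][CH:3]=[CH2:5].[CH2:6]=[O:2]>>CO[B:8](OC)[O:2][CH2:6][CH2:5][CH:3]=[CH2:7]`, and how high is the barrier of this step?

Two bonds have to be made, C5-C6 and B8-O2, and one has to be broken, C7-B8. As drawn, from left to right, this step is an allylboration of an aldehyde. The allyl compound, `[CH2:5]=[CH:3][CH2:7][B:8](OC)OC`, carries two methoxy groups on B8 and a three-carbon chain: C7 is the methylene bonded to boron, C3 is the middle carbon, and C5 is the methylene end of the C5-C3 double bond. The aldehyde is formaldehyde, `[CH2:6]=[O:2]`, with a double bond between C6 and O2 and two hydrogens on C6. Along the step C5-C3 drops to a single bond, C3-C7 rises to a double bond, and O2-C6 drops to a single bond. The product, `[CH2:7]=[CH:3][CH2:5][CH2:6][O:2][B:8](OC)OC`, has three oxygens on boron, O2 among them, and its carbon chain hangs from O2 through C6 and C5, with C7 as the methylene end of a double bond to C3. At the saddle point the reacting atoms form a ring of six atoms, in a boat.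

Counted from the separated molecules: electronic energies, gas phase, geometries from B3LYP-D3(BJ)/def2-SVP throughout. This step's barrier is 7.4 kcal/mol at M06-2X/def2-TZVP and 9.6 kcal/mol at ωB97M-V/def2-TZVP: it moves by +2.2 kcal/mol. The class's own record, 56 steps computed alike: a median move of +2.1 kcal/mol, eight of ten from +1.6 kcal/mol to +2.6 kcal/mol: this step lies inside that span. The ωB97M-V/def2-TZVP barrier of a next step computed alike is estimated from its M06-2X/def2-TZVP barrier by adding the class's median, and 0.5 kcal/mol is the allowance: no fewer than eight of ten counted steps lay within the allowance. With nothing added this step's barriers at M06-2X/def2-TZVP and at ωB97M-V/def2-TZVP lie 2.2 kcal/mol apart; the sum with the median, 9.5 kcal/mol, is 0.1 kcal/mol off, within the allowance. The 56 steps counted include this step.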